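The bonds to be made and broken are read from the reaction as drawn: `C/[N+:2]([O-:9])=[CH:1]/C#N.FC(F)(F)[C:3]#[CH:6]>>C[N:2]1[O:9][CH:6]=[C:3](C(F)(F)F)[C@@H:1]1C#N`. The step drawn here, read from left to right, is a 1,3-dipolar cycloaddition of a nitrone to an alkyne. Two bonds are new on the product side, C1-C3 and O9-C6, and no link between two atoms is gone. The nitrone is an open-chain molecule whose nitrogen N2 carries a methyl group, the oxygen O9 and a double bond to C1; N2 bears a formal positive charge and O9 a formal negative one. C1 carries one hydrogen and a cyano group. The second molecule is a terminal alkyne: C3 bears a trifluoromethyl group, C6 bears one hydrogen, and a triple bond joins the two. The new bond C1-C3 links the cyano-bearing carbon of the nitrone to the alkyne carbon that holds the trifluoromethyl group, and the new bond O9-C6 links the oxygen to the hydrogen-bearing end of the alkyne. C1-N2 drops to a single bond, and C3-C6 stands as a double bond in the product. The product is a single neutral five-membered ring of one nitrogen, one oxygen and three carbons, with no formal charges. C1 is a stereocentre there, drawn with one configuration. The energies are electronic, in the gas phase; both levels are run on one set of geometries, from B3LYP-D3(BJ)/def2-SVP; each reaction energy is taken between the separate, relaxed molecules of the two sides. This step's reaction energy reads -46.5 kcal/mol at B3LYP/def2-SVP and -52.8 kcal/mol at B3LYP-D3(BJ)/def2-SVP: a shift of -6.3 kcal/mol. Among the 416 steps counted for this class, the median shift is -6.9 kcal/mol and eight of ten fall between -8.7 kcal/mol and -5.4 kcal/mol; among those counted, this step lies inside that span. For a further step of this class, its reaction energy at B3LYP/def2-SVP less 6.9 kcal/mol stands for the one at B3LYP-D3(BJ)/def2-SVP; the margin is 1.8 kcal/mol (how far the span above reaches from its median); it is the shift's spread that the margin measures: how near either level comes to the true value is another matter. This step by the rule: -46.5 kcal/mol less 6.9 kcal/mol comes to -53.4 kcal/mol; the value computed at B3LYP-D3(BJ)/def2-SVP is -52.8 kcal/mol; the difference, 0.6 kcal/mol, is inside the margin.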